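`C[C:3]([CH:1]=[CH2:2])=[CH2:7].N#C/[CH:4]=[CH:5]/Cl>>C[C:3]1=[CH:1][CH2:2][C@@H:5](Cl)[C@H:4](C#N)[CH2:7]1`

`FC(F)(F)[C:3]([CH:1]=[CH2:2])=[CH2:7].N#C/[CH:4]=[CH:5]/Cl>>N#C[C@H:4]1[CH2:7][C:3](C(F)(F)F)=[CH:1][CH2:2][C@@H:5]1Cl`

Taken from left to right as drawn, the one reaction is a Diels-Alder reaction and so is the other.

The methyl member and the trifluoromethyl member have the same alkene on the left-hand side: C4 bears a cyano group, C5 bears a chlorine atom, and a double bond joins the two. Its partner on that side in each member is a diene, a chain of four carbons running C7, C3, C1, C2, with double bonds at C3-C7 and C2-C1. The right-hand side of each member holds one molecule, a six-membered ring of C1, C2, C5, C4, C7 and C3. Two bonds form: C2-C5 and C7-C4. No bond is lost outright. C2-C1 drops to a single bond, C3-C7 drops to a single bond and C5-C4 drops to a single bond, while C1-C3 rises to a double bond. The one group that differs is the substituent on C3: a methyl group in the methyl member, a trifluoromethyl group in the trifluoromethyl member. On the left-hand side it stands on C3, an atom of the diene whose bonds to C1 and C7 both change. On the right-hand side it stands on the same atom, now a ring carbon of the C1-C3 double bond, next to C7, which carries one new bond, and two bonds away from C2, which carries the other.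

A reaction energy is, for both members, the difference between the separate, relaxed molecules of the two sides, left-hand side subtracted from right-hand side; lower means more negative or less positive, and a lower member is named only where the two differ by more than 1.0 kcal/mol; neither kind of energy has structures of its own: structures and harmonic frequencies are those of B3LYP-D3(BJ)/def2-SVP; the four reaction energies are computed at B3LYP-D3(BJ)/def2-SVP for the gas phase; each free energy is that of ideal gases at 1 atm and 298.15 K; where two molecules become one, the free motion of two is traded for vibration in one, and the entropy so lost puts the reaction energy in free energy above the electronic one.

In electronic energy the methyl member shows a reaction energy of -47.7 kcal/mol, the trifluoromethyl member one of -50.5 kcal/mol; the difference comes to 2.8 kcal/mol, and the lower value belongs to the trifluoromethyl member.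

Taken in free energy, the reaction energy is -29.0 kcal/mol in the methyl member's case and -31.4 kcal/mol in the trifluoromethyl member's, so that the trifluoromethyl member lies 2.4 kcal/mol lower.

On paper, the trifluoromethyl member's reaction forwards and the methyl member's backwards add up to an exchange, whose energy is the trifluoromethyl member's reaction energy less the methyl member's.

The methyl member's reaction energy shifts by +18.7 kcal/mol between electronic energy and free energy; the trifluoromethyl member's shifts by +19.1 kcal/mol; the difference between the two changes by 0.4 kcal/mol, from -2.8 kcal/mol to -2.4 kcal/mol.

The count for this class covers 3,577 pairs built from 3,821 reactions: a pair's difference changes by a median of 0.4 kcal/mol, against 18.9 kcal/mol for a reaction energy alone, both as sizes; in eight pairs out of ten the change is 0.8 kcal/mol or less; ranking is possible in electronic energy for 2,301 pairs: in free energy the ranking comes out the same in 2,071, opposite in none, too close to call in 230; this pair was itself counted.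

On a further pair from this class, the difference in electronic energy serves as the estimate in free energy, to within 0.8 kcal/mol eight times out of ten; of the 2,301 ranked pairs the ranking survives in 2,071; for a single reaction energy the median shift is 18.9 kcal/mol, two times the difference's 0.4 kcal/mol or more; the counts compare one setting with the other and give no verdict on the harmonic treatment.

The rule, applied to this pair, misses by 0.4 kcal/mol, within the 0.8 kcal/mol allowed; in electronic energy as in free energy, the lower reaction energy belongs to the trifluoromethyl member.

How often such an estimate holds was counted on some computed cases of the class; for further cases it may hold less often.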